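`CC[N-:2]/[N+:3](C)=[N:8]/C.C[C:7]#[CH:4]>>CC[N:2]1[N:3](C)[N:8](C)[CH:4]=[C:7]1C`

`CC[N-:2]/[N+:3](C)=[N:8]/C.CS[C:7]#[CH:4]>>CC[N:2]1[N:3](C)[N:8](C)[CH:4]=[C:7]1SC`

As drawn, from left to right, either reaction is a 1,3-dipolar cycloaddition of an azimine to an alkyne.

Same azimine in the methyl member and the methylthio member: three nitrogens in a row, N2, N3 and N8. N2 carries an ethyl group and the formal negative charge, N3 carries a methyl group and the formal positive charge, and N8 carries a methyl group and is double-bonded to N3. The partner in each case is a terminal alkyne, with the triple bond between C7 and C4; C4 carries the hydrogen.

Two bonds form, the same two in both members: N8-C4 and N2-C7. No bond breaks outright. The N8-N3 double bond drops to a single bond, and the C4-C7 triple bond becomes a double bond.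

The one change from member to member is the group on C7: a methyl group in the methyl member, and a methylthio group, attached through its sulfur, in the methylthio member. So the varied group sits directly on a reacting atom, C7, which gains the new bond to N2.

Each product is a neutral five-membered ring of N2, N3, N8, C4 and C7, with a double bond between C4 and C7, the ethyl group on N2, methyl groups on N3 and N8, a hydrogen on C4, and the varied group on C7.

All barriers here are electronic energies in the gas phase; both levels are asked on one set of geometries, optimised at B3LYP-D3(BJ)/def2-SVP; at 1.0 kcal/mol or less a gap counts as too close to call; for either member a barrier is the height above the separated molecules.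

For the methyl member the barrier at M06-2X/def2-TZVP is 28.3 kcal/mol, for the methylthio member it is 23.3 kcal/mol: the methylthio member has the lower one, by 5.0 kcal/mol.

At ωB97M-V/def2-TZVP the barrier is 28.3 kcal/mol for the methyl member and 23.3 kcal/mol for the methylthio member; the methylthio member's is the lower by 5.0 kcal/mol.

With the change of level the methyl member's barrier moves by 0.0 kcal/mol and the methylthio member's by 0.0 kcal/mol: taken as the methylthio member's barrier less the methyl member's, the gap is -5.0 kcal/mol before the change and after, no move to the tenth.

Among 570 counted pairs that 377 reactions of the class form, the median size of a barrier's move is 1.0 kcal/mol, that of a gap's move 0.4 kcal/mol; 0.8 kcal/mol or less holds for eight of ten gaps; counted over the 402 pairs whose gap is called at M06-2X/def2-TZVP: the same order at ωB97M-V/def2-TZVP in 358, the other order in none, too close to call in 44; this pair is among those counted.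

Turning to a further pair of the class, take the gap at M06-2X/def2-TZVP as the estimate of the gap at ωB97M-V/def2-TZVP, usually to within 0.8 kcal/mol; a single barrier is another matter: its median move, 1.0 kcal/mol, is at least twice the gap's, 0.4 kcal/mol; what is counted is how the change of level carries through a pair, not the error of either level.

The gap of this pair moves by 0.0 kcal/mol, which lies within the 0.8 kcal/mol of eight in ten; the methylthio member has the lower barrier at M06-2X/def2-TZVP and at ωB97M-V/def2-TZVP alike: the order holds.

How often such an estimate holds was counted on some computed cases of the class; for further cases it may hold less often.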